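Student: How close can somebody get to the transition state of this cycloaddition from the drawn structures alone?

Let me begin with what the forecaster had in hand. It saw the two reactants and the product, the list of bonds that change, and the level and medium asked about. It saw no energy, no length and no bond order from the calculation. The reaction is `C[Si](C)(C)[N:4]=[N+:2]=[N-:3].COC[C:9]#[CH:5]>>COC[c:9]1[n:3][n:2][n:4]([Si](C)(C)C)[cH:5]1`, and partner A is `C[Si](C)(C)[N:4]=[N+:2]=[N-:3]`, which bears N2, N3 and N4, and partner B is `[CH:5]#[C:9]COC`, which bears C5 and C9. In the drawing, N4 carries the trimethylsilyl group and N3 is the free end of the azide. C5 is the alkyne carbon with the hydrogen, and C9 carries the methoxymethyl group. N4-C5 forms and N3-C9 forms, so a triazole ring of five atoms closes in the product.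

Now the reasoning. The forecaster reasoned that the methoxymethyl group does not conjugate with the triple bond, so that the alkyne should count as unactivated. It thought the silyl group on N4 would do next to nothing for the barrier. The forecaster concluded that the barrier should lie where uncatalysed additions of azides to alkynes lie. On the geometry, the forecaster argued that N4 would be the better nucleophile and that C5 would be the more open and more electrophilic end of the alkyne. It therefore expected N4-C5 to be the shorter of the two forming bonds at the saddle point, with N3-C9 expected to trail it slightly. The forecaster judged that both distances would lie beyond bonding length yet inside mere contact, and it expected a central transition state.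

Then the calculation, starting with the geometry. At the saddle point the reacting atoms form a ring of five, and the vibration that carries the system across appears as a single imaginary frequency of 440i cm-1. The optimised structure has N4-C5 measuring 2.14 Å at the transition state. On this bond, the forecast of 2.15 Å for N4-C5 came out 0.01 Å too long, which counts as a hit. The other new bond appears as N3-C9 measuring 2.17 Å. The forecast of 2.25 Å for N3-C9 came out 0.08 Å too long, which counts as a hit. For scale, the triazole ends with N4-C5 measuring 1.36 Å at the product end of the path and N3-C9 measuring 1.36 Å.

The next question is how much bonding these distances carry. A word on terms: by bond order is meant the Wiberg bond order in the IAO basis, by charge the IAO charge, at B3LYP-D3(BJ)/def2-SVP. For the two new bonds, the bond order of N4-C5 at the transition state, 0.31, and that of N3-C9, 0.30, are about the same. Within the azide the computed values are an N4-N2 bond order of 1.49 at the transition state and an N2-N3 bond order of 2.10, and the alkyne keeps a C5-C9 bond order of 2.52. Set against the whole change from reactants to product, the two forming bonds have made 24% of their change in bond order on average. As to where on the path the saddle point lies, the blind forecast that the transition state would be central does not hold: this is an early transition state.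

What remains is the height. The convention comes beforehand: what follows is electronic energy at ωB97M-V/def2-TZVP on geometries from B3LYP-D3(BJ)/def2-SVP in the gas phase wherever nothing else is named, with each barrier counted from the separated molecules. It helps to split the climb into what each partner pays to reach its shape and what the two get back. In that split, the electronic distortion energy of partner A at B3LYP-D3(BJ)/def2-SVP in the gas phase, 20.4 kcal/mol, is larger than that of partner B, 7.9 kcal/mol. Against this stands an electronic interaction energy of -13.2 kcal/mol between the two distorted partners at the transition state at B3LYP-D3(BJ)/def2-SVP in the gas phase. The geometry level itself yields a barrier in electronic energy above the separated molecules at B3LYP-D3(BJ)/def2-SVP in the gas phase that comes to 15.0 kcal/mol. The ring closure as a whole comes with a -68.9 kcal/mol reaction energy in electronic energy between the separate, relaxed molecules of the two sides at ωB97M-V/def2-TZVP//B3LYP-D3(BJ)/def2-SVP in the gas phase. The number that was asked for is a barrier in electronic energy above the separated molecules at ωB97M-V/def2-TZVP//B3LYP-D3(BJ)/def2-SVP in the gas phase that comes to 20.4 kcal/mol. Held against it, the blind forecast of 26.0 kcal/mol for the barrier in electronic energy above the separated molecules at ωB97M-V/def2-TZVP//B3LYP-D3(BJ)/def2-SVP in the gas phase came out 5.6 kcal/mol too high.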